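The bonds to be made and broken can be read off `C[C@@:3](O)(N[CH:2]=[O:9])[CH:8]=O>>C[C@@:3]1(O)N[C@H:2]1[O:9][CH:8]=O`. The class of this step gathers steps that start from one molecule, drawn from two public data sets and recomputed alike, in each of which, as here, a carbon-carbon bond forms, a carbon-oxygen bond forms, a carbon-carbon bond breaks and a carbon-oxygen double bond becomes a single bond. The sorting looks at the changing bonds and at which of them share an atom, at nothing beyond in the molecule; the members hold up to 10 non-hydrogen atoms. The reactant is an open-chain molecule built around the stereocentre C3, a quaternary carbon that bears a methyl group, a hydroxyl group, the formyl carbon C8 and the nitrogen of a formamide group. That nitrogen carries one hydrogen and links C3 to the formamide carbon C2, which holds one hydrogen and is doubly bonded to O9. C8 holds one hydrogen and a doubly bonded oxygen that takes no part in the bond changes. The new bond C3-C2 joins the two carbons on either side of the nitrogen. The bond C3-C8 breaks, and the new bond C8-O9 ties the formyl carbon to the formamide oxygen, while C2-O9 drops to a single bond. At the saddle point the reacting atoms C3, C2, O9 and C8 form a ring of four atoms. The product is an aziridine, a three-membered ring of C3, the nitrogen and C2. In it C3 bears C2 in place of C8, and C2 bears one hydrogen and O9, the ester oxygen of a formate group completed by C8. Counted from the minimum at the reactant end of the path: electronic energies, gas phase, geometries from B3LYP-D3(BJ)/def2-SVP throughout. 90.7 kcal/mol at B3LYP-D3(BJ)/def2-SVP, 86.4 kcal/mol at ωB97M-V/def2-TZVP: this step's barrier moves by -4.3 kcal/mol between the two. Its class, 119 steps computed alike, has a median of -0.3 kcal/mol for that change, with eight of ten from -3.0 kcal/mol to +3.2 kcal/mol: this step lies under the lower end of that span. The class's median move is small, -0.3 kcal/mol, so it is the allowance that counts; what carries over to a next step computed alike is the barrier at B3LYP-D3(BJ)/def2-SVP plus the class's median, with an allowance of 3.5 kcal/mol, as an estimate of the barrier at ωB97M-V/def2-TZVP: of the steps counted, eight of ten or more bear that out. Left as it stands, this step's 90.7 kcal/mol at B3LYP-D3(BJ)/def2-SVP lies 4.3 kcal/mol from its barrier at ωB97M-V/def2-TZVP; the sum with the median, 90.4 kcal/mol, is 4.0 kcal/mol off, outside the allowance. This step belongs to the 119 steps counted.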